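Bonds to make and break, read off the drawing: `[CH:8]#[N+:4][CH2-:7].CS/[CH:5]=[CH:1]/C>>CS[C@H:5]1[CH2:7][N:4]=[CH:8][C@@H:1]1C`. As drawn, from left to right, this step is a 1,3-dipolar cycloaddition of a nitrile ylide to an alkene. Two bonds form, C8-C1 and C7-C5, and C1-C5 drops to a single bond. The ylide is a three-atom chain: C8 carries one hydrogen and a triple bond to N4, N4 carries the formal plus charge, and C7 is a methylene end with the formal minus charge. The alkene is drawn trans: C5 bears a methylthio group and C1 a methyl group, each carbon also carrying one hydrogen. The product is a five-membered ring running C5, C7, N4, C8, C1, with a carbon-nitrogen double bond between N4 and C8 and no formal charges. C5 and C1 are stereocentres there. The barriers told here are electronic energies, all at B3LYP-D3(BJ)/def2-SVP; a solvent model enters by single points alone, on the geometries optimised in the gas phase; the zero of every barrier is the separated molecules. In the gas phase this step's barrier is 5.0 kcal/mol; in a conductor-like polarizable continuum model of toluene it is 6.2 kcal/mol, a shift of +1.2 kcal/mol with the change of medium. In the class as counted, 166 steps, this change of medium moves the barrier by +1.0 kcal/mol in the median; +0.5 kcal/mol to +1.5 kcal/mol covers eight of ten steps; this step, itself counted, lies within that span. For a further step that belongs to this class, to get the barrier in the conductor-like model of toluene, add 1.0 kcal/mol to the one in the gas phase, plus or minus 0.5 kcal/mol, the span's greatest distance from the median; the margin is on the shift alone, not on how true the continuum model is. This step's barrier by the rule is 5.0 kcal/mol plus 1.0 kcal/mol, which is 6.0 kcal/mol; the barrier computed in the conductor-like model of toluene is 6.2 kcal/mol, and that leaves 0.2 kcal/mol, inside the margin; the barrier in the gas phase, left as it is, lies 1.2 kcal/mol from the value computed in the conductor-like model of toluene.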